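`CC(=O)/[CH:8]=[N+:4](/C)[O-:5].N#C/[CH:7]=[CH:3]/C#N`

Two bonds have to be made here, C8-C7 and O5-C3, and the whole job is drawn in one line: `CC(=O)/[CH:8]=[N+:4](/C)[O-:5].N#C/[CH:7]=[CH:3]/C#N>>CC(=O)[C@@H:8]1[N:4](C)[O:5][C@@H:3](C#N)[C@@H:7]1C#N`. None has to be broken outright. C8-N4 drops to a single bond, and C7-C3 drops to a single bond as well.

Take the two partners one at a time. In `CC(=O)/[CH:8]=[N+:4](/C)[O-:5]`, C8 carries the acetyl group and is double-bonded to N4; N4 carries a methyl group and the formal plus charge, and O5, bonded to N4, carries the formal minus charge. In `N#C/[CH:7]=[CH:3]/C#N`, C7 and C3 are joined by a double bond, and each carries one cyano group. The result is `CC(=O)[C@@H:8]1[N:4](C)[O:5][C@@H:3](C#N)[C@@H:7]1C#N`: a ring of five atoms, C8, N4, O5, C3 and C7, with the formal charges gone, the acetyl group still on C8, the methyl group on N4, and a cyano group on each of C3 and C7.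

The step drawn here, read from left to right, is a 1,3-dipolar cycloaddition of a nitrone to an alkene.

For anyone planning this reaction, what matters is how the path handles those two new bonds and what the climb costs. For the numbers, the level is B3LYP-D3(BJ)/def2-SVP in the gas phase, the energies are given in electronic energy and a barrier is counted from the complex of the two partners, unless something else is named. The bond orders are of Wiberg's kind, in the IAO basis.

Keep an eye on the atom pairs C8 and C7, and O5 and C3. 3% of the way along the stretch of the path in which the bonds change, the electronic energy at B3LYP-D3(BJ)/def2-SVP in the gas phase lies 3.7 kcal/mol above the complex of the two partners; C8-C7 measures 2.89 Å (bond order 0.04), O5-C3 measures 2.52 Å (0.06).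

Where does the transition state lie? The transition state is reached at 61% of the stretch of the path in which the bonds change. And how high is it? The calculation gives a barrier that comes to 16.5 kcal/mol above the complex of the two partners, in electronic energy at B3LYP-D3(BJ)/def2-SVP in the gas phase. Beside that figure stands a barrier that comes to 18.2 kcal/mol above the complex of the two partners, in electronic energy at ωB97M-V/def2-TZVP//B3LYP-D3(BJ)/def2-SVP in the gas phase.

How far have the forming bonds C8-C7 and O5-C3 got at that top? At the transition state the two forming bonds stand, on average, at 46% of their change in bond order; under 40% counts as early and over 60% as late, so it is central; the per cent of the stretch measures something else, the place on the way. Which of the two is in front there? At the transition state, O5-C3 and C8-C7 are about equally far along. And over the whole stretch, do these two bonds change together or one after the other? Along the path O5-C3 and C8-C7 change together. Where does each reach the middle of its change? C8-C7 is half changed at 63% of the stretch of the path in which the bonds change, and O5-C3 is half changed at 63% of that stretch. The path has a single stage.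

Past the top, go back to the same atom pairs, C8 and C7, O5 and C3. 73% of the way along the stretch of the path in which the bonds change, the electronic energy at B3LYP-D3(BJ)/def2-SVP in the gas phase lies 14.0 kcal/mol above the complex of the two partners; C8-C7 measures 1.98 Å (bond order 0.61), O5-C3 measures 1.81 Å (0.61).

From the point at 73% of that stretch the energy has 22.4 kcal/mol yet to fall to the minimum at the product end of the path. The step has a reaction energy of -8.4 kcal/mol between the minima at the two ends of the path, in electronic energy at B3LYP-D3(BJ)/def2-SVP in the gas phase. This step's reaction energy is better taken from ωB97M-V/def2-TZVP, which on the same geometries gives -18.0 kcal/mol.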